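Which bonds change in the step `C[Si](C)(C)[C@:7]1(C)[C:4](C)=[CH:8][C:1]1=O>>C[Si](C)(C)/[C:7](C)=[C:4](\C)[CH:8]=[C:1]=O`, and how high is its barrier?

C7 carries a methyl group and a trimethylsilyl group, and it is the one stereocentre of the reactant as drawn. Its two ring neighbours are C4, which carries the second methyl group, and C1, the carbonyl carbon. C8 bears a single hydrogen and stands between C4 and C1, with the ring double bond running to C4. These four carbons close a four-membered ring: the reactant `CC1=CC(=O)[C@]1(C)[Si](C)(C)C` is a cyclobutenone. The trimethylsilyl group stands on the ring carbon next to the carbonyl carbon.

Now the other side of the arrow. The product `C/[C:4]([CH:8]=[C:1]=O)=[C:7](/C)[Si](C)(C)C` is an open chain of the same four carbons, in the order C7, C4, C8, C1, with the oxygen still on C1. The link between the two ends of that chain is the one that is missing. C1-C7 breaks, and the ring opens. No new bond forms between atoms that were apart in the reactant. The remaining changes are changes of order along the chain. C1-C8 rises to a double bond, and C1, with its double bond to oxygen, becomes the carbonyl carbon of a ketene. C8-C4 drops to a single bond. C4-C7 rises to a double bond, and C7 becomes an alkene carbon that still carries its methyl and trimethylsilyl groups. A double bond of defined geometry stands where the stereocentre stood: as drawn, the trimethylsilyl group on C7 is cis to the methyl group on C4 and trans to C8.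

Energies are electronic, at B3LYP-D3(BJ)/def2-SVP; the barrier is counted from the minimum at the reactant end of the path; each number in a solvent rests on single points at the gas-phase geometries and is set against the gas phase; 0.5 kcal/mol or less counts as about the same. For this ring opening the calculation finds a barrier of 30.7 kcal/mol in the gas phase. For acetonitrile, the conductor-like model raises the barrier by 2.1 kcal/mol; SMD raises it by 1.9 kcal/mol. For toluene, the conductor-like model raises the barrier by 1.1 kcal/mol; SMD raises it by 0.9 kcal/mol. Of the two solvents in the conductor-like model, acetonitrile gives the higher barrier, by 1.0 kcal/mol. The charges are IAO charges. The labelled atoms are the four ring carbons C1, C4, C7 and C8 of the reactant as drawn, and the bonds that change at them are C1-C7, C1-C8, C4-C7 and C8-C4. Signs aside, the labelled atoms bear 0.18 e more charge at the transition state than at the reactant end of the path. In every 100 steps computed alike whose labelled atoms bear over 0.10 e more charge, signs aside, at the transition state, acetonitrile in the conductor-like model lowers the barrier in 64, raises it in 16 and leaves it about the same in 20: this step belongs to the 16 with the higher barrier; in SMD acetonitrile raises this step's barrier.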